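Exam question: which bonds change in the step `c1cc[n:7]c(C2OCCO2)c1.C[C:9](=[O:3])[O:5][OH:4]>>c1cc[n+:7]([O-:4])c(C2OCCO2)c1.C[C:9]([OH:3])=[O:5]`, and how high is its barrier?

The reacting atom of the pyridine `c1ccc(C2OCCO2)[n:7]c1` is the ring nitrogen N7, which is bonded to two ring carbons. One of these carbons bears a hydrogen; the other bears a five-membered ring with two oxygens, attached through the carbon that stands between those two oxygens. That carbon carries one hydrogen of its own. In the peracid `C[C:9](=[O:3])[O:5][OH:4]`, the terminal oxygen O4 bears H4 and is bonded to O5. O5 is bonded to the carbonyl carbon C9, which also bears a methyl group and the double-bonded oxygen O3. All four reacting oxygen and nitrogen centres are drawn without formal charge.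

As drawn, from left to right, this step is an oxidation of a pyridine at nitrogen to its N-oxide by a peracid.

Two bonds form: N7-O4 and H4-O3. Two bonds break: O4-H4 and O4-O5. The link between C9 and its oxygens is redrawn as well: C9-O3 drops to a single bond, and O5-C9 rises to a double bond. The products are `[O-:4][n+:7]1ccccc1C1OCCO1` and `C[C:9](=[O:5])[OH:3]`. In the first, N7 bears O4 and a formal positive charge, and O4 bears a formal negative charge. In the second, O3 bears the former H4 and O5 is the carbonyl oxygen.

In the steps of this class two molecules meet at the saddle point; either barrier is a height above the separated molecules; energies, harmonic frequencies and geometries are from B3LYP-D3(BJ)/def2-SVP, each gas ideal, 1 atm, 298.15 K. Zero-point energy, thermal enthalpy and entropy all change on the way up; the first two changes, and minus the temperature times the third, make the electronic barrier a free energy of activation. In free energy the barrier of this step reads 20.5 kcal/mol, in electronic energy 8.0 kcal/mol: they differ by the correction, +12.5 kcal/mol. At the saddle point the two partners travel and tumble as one body; the free motion that is lost shows in the entropy term, +12.7 kcal/mol by itself. +10.2 kcal/mol is the median correction over 58 of the class's steps, and +9.7 kcal/mol to +12.4 kcal/mol holds four in five of them; the step told here lies over that range. To estimate a further step of this class, add 10.2 kcal/mol to its electronic barrier and expect to be within 2.2 kcal/mol, as for at least four in five counted steps. For this step the sum is 18.2 kcal/mol, the computed barrier 20.5 kcal/mol: a gap of 2.3 kcal/mol, outside the margin. On the same geometries the more reliable ωB97M-V/def2-TZVP gives this step an electronic barrier of 20.3 kcal/mol.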